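Student: Which groups sit at the reacting atoms of this step, and which bonds differ between its two sides?

Tutor: Read the groups off the drawing: `C[C:3]#[C:1]C.C1CCC([S:9][OH:7])C1>>C/[CH:3]=[C:1](\C)[S@:9](C1CCCC1)=[O:7]`. As drawn, from left to right, this step is a syn addition of a sulfenic acid to an alkyne over five centres, giving the vinyl sulfoxide. On the left stands the alkyne `C[C:3]#[C:1]C`, where C1 and C3 share a triple bond and each carries one methyl group. Beside it stands the sulfenic acid `C1CCC([S:9][OH:7])C1`: S9 is bonded to O7 and to one carbon of a five-membered carbon ring, and O7 carries H7. On the right stands one molecule, the vinyl sulfoxide `C/[CH:3]=[C:1](\C)[S@@:9](=[O:7])C1CCCC1`. Two bonds are new on that side, C3-H7 and C1-S9, and O7-H7 is gone: H7 passes from O7 to C3. C3-C1 is a double bond in the product as drawn. C1 carries its methyl group beside S9, and C3 carries its methyl group beside the former H7. The two methyl groups are drawn on the same side of that double bond, with S9 and H7 on the other. Around S9 stand C1, the ring carbon and O7, the link to oxygen is drawn double, and the drawing gives S9 a defined configuration.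

One set of geometries, optimised at B3LYP-D3(BJ)/def2-SVP, serves both levels; the energies are electronic, in the gas phase; a reaction energy is the difference between the separate, relaxed molecules of the two sides. This step's reaction energy is -25.2 kcal/mol at M06-2X/def2-TZVP and -28.5 kcal/mol at ωB97M-V/def2-TZVP; that is a shift of -3.3 kcal/mol. Over 289 counted steps of this class, shifts run from -3.4 kcal/mol to -2.6 kcal/mol in eight cases of ten, with a median of -2.9 kcal/mol; this step is among those counted and lies inside that span. For a further step in this class, the reaction energy at ωB97M-V/def2-TZVP is estimated as the one at M06-2X/def2-TZVP less 2.9 kcal/mol, with a margin of 0.5 kcal/mol, that span's farthest reach from its median; the margin is on the shift between the two levels alone, not on how accurate either level is. Applied to this step, the rule turns -25.2 kcal/mol into -28.1 kcal/mol (less 2.9 kcal/mol), where ωB97M-V/def2-TZVP gives -28.5 kcal/mol; 0.4 kcal/mol apart, inside the margin.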